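In the first partner, `C=C/[CH:4]=[N+:7](/C)[O-:8]`, C4 carries a vinyl group and a hydrogen and is double-bonded to N7; N7 carries a methyl group and O8, with a formal positive charge on N7 and a formal negative charge on O8. The second partner, `O=[N+]([O-])/[CH:3]=[CH:9]/C(F)(F)F`, has a carbon-carbon double bond between C3 and C9; the nitro group sits on C3 and the trifluoromethyl group on C9. The whole reaction as drawn is `C=C/[CH:4]=[N+:7](/C)[O-:8].O=[N+]([O-])/[CH:3]=[CH:9]/C(F)(F)F>>C=C[C@@H:4]1[N:7](C)[O:8][C@@H:9](C(F)(F)F)[C@@H:3]1[N+](=O)[O-]`. As drawn, from left to right, this step is a 1,3-dipolar cycloaddition of a nitrone to an alkene. Two bonds form, C4-C3 and O8-C9. C4-N7 drops to a single bond, and C3-C9 drops to a single bond. The product has a ring of five atoms, in the sequence C4, N7, O8, C9, C3. In that ring the vinyl group stands on C4, the methyl group on N7, the trifluoromethyl group on C9 and the nitro group on C3, so each substituent keeps the atom it had in the partners. The transition state treated here is the exo one, with the nitro group as the reference group. The drawing leaves open how high the path climbs and in what order the two new bonds arise.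

Energies and bond orders need a convention. Unless something else is named, barriers are counted from the complex of the two partners and given in electronic energy, in the gas phase, at B3LYP-D3(BJ)/def2-SVP. By bond order is meant the Wiberg bond order in the IAO basis. Along the path from the reactant end, the pairs of atoms to watch are C4 with C3 and O8 with C9. 3% of the way along the stretch of the path in which the bonds change, the electronic energy at B3LYP-D3(BJ)/def2-SVP in the gas phase lies 2.3 kcal/mol above the complex of the two partners; C4-C3 measures 2.96 Å (bond order 0.05), O8-C9 measures 2.31 Å (0.14). Where does the transition state lie? The transition state is reached at 53% of the stretch of the path in which the bonds change. How high is it? The climb to it comes out as a barrier of 11.1 kcal/mol in electronic energy above the complex of the two partners at B3LYP-D3(BJ)/def2-SVP in the gas phase. Beside it stands a barrier of 11.2 kcal/mol in electronic energy above the complex of the two partners at ωB97M-V/def2-TZVP//B3LYP-D3(BJ)/def2-SVP in the gas phase. How far have the two forming bonds come at the transition state? At the transition state the two forming bonds stand, on average, at 42% of their change in bond order; under 40% counts as early and over 60% as late, so it is central; the per cent of the stretch measures something else, the place on the way. Which of the two new bonds has come further there? At the transition state, C4-C3 is less advanced than O8-C9. Do the two bonds change together or one after the other? Along the path O8-C9 changes before C4-C3. In figures, O8-C9 is half changed at 48% of the stretch of the path in which the bonds change, and C4-C3 is half changed at 72% of that stretch. The path has a single stage. The bond to look at now is C4-C3, beside O8-C9. 74% of the way along the stretch of the path in which the bonds change, the electronic energy at B3LYP-D3(BJ)/def2-SVP in the gas phase lies 6.9 kcal/mol above the complex of the two partners; C4-C3 measures 2.14 Å (bond order 0.50), O8-C9 measures 1.54 Å (0.81). At 74% of that stretch the path is not yet at its end: the energy there lies 20.7 kcal/mol above the minimum at the product end of the path. The calculation gives a reaction energy that comes to -13.8 kcal/mol in electronic energy between the minima at the two ends of the path at B3LYP-D3(BJ)/def2-SVP in the gas phase. On the same geometries the more reliable ωB97M-V/def2-TZVP gives this step a reaction energy of -23.5 kcal/mol.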